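Which bonds have to be made and broken in `Fc1ccc([C:2]#[N+:1][CH2-:6])cc1.C1[CH:8]=[CH:3]1>>Fc1ccc([C:2]2=[N:1][CH2:6][C@H:3]3C[C@@H:8]23)cc1`, and what barrier does the step have?

As drawn, from left to right, this step is a 1,3-dipolar cycloaddition of a nitrile ylide to an alkene.

Two bonds have to be made, C2-C8 and C6-C3, and no bond breaks outright as drawn. C8-C3 drops to a single bond.

Now the partners, one at a time. The nitrile ylide `[CH2-:6][N+:1]#[C:2]c1ccc(F)cc1` offers a chain of three reacting atoms: C2, N1 and C6. C2 is drawn with a triple bond to N1, which carries a positive formal charge. C6 is a methylene end with a negative formal charge, joined to N1 by a single bond. C2 also bears a benzene ring with a fluorine para to the point of attachment, and that ring takes no part in the changes as drawn.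

The alkene `[CH:3]1=[CH:8]C1` is cyclopropene, a three-membered ring of C3, C8 and one unlabelled methylene carbon. C3 and C8 are the two ends of its double bond, and each holds one hydrogen, with no further group on either. C2 pairs with C8 and C6 pairs with C3, so the two ends of the chain close onto the two ends of the double bond.

The product `Fc1ccc([C:2]2=[N:1][CH2:6][C@H:3]3C[C@@H:8]23)cc1` has a new five-membered ring of C2, N1, C6, C3 and C8, which shares C8-C3 with the three-membered ring. The formal charges are gone, C2 and N1 are joined by a double bond, and C3 and C8 are drawn as stereocentres.

Both barriers are electronic energies in the gas phase, counted from the complex of the two partners, on geometries from B3LYP-D3(BJ)/def2-SVP. A complex of the two molecules lies 4.0 kcal/mol below them at B3LYP-D3(BJ)/def2-SVP, and the saddle point 1.0 kcal/mol below them: counted from the separated molecules the barrier would be negative, so the barriers here count from the complex. One caution: in a basis of this size each partner borrows the other's basis functions once the two are close, which lowers the complex and the transition state by a few kcal/mol against the separated molecules (basis-set superposition). The barrier of this step: 3.0 kcal/mol at B3LYP-D3(BJ)/def2-SVP; 3.6 kcal/mol at B3LYP-D3(BJ)/def2-TZVP; the move, +0.6 kcal/mol. Among the 193 steps of its class computed alike the median move is +0.3 kcal/mol; between -0.3 kcal/mol and +0.7 kcal/mol lie eight of ten: this step lies inside that span. A small median move, +0.3 kcal/mol: what counts on a next step of this class computed alike is the allowance, 0.6 kcal/mol around the barrier at B3LYP-D3(BJ)/def2-SVP with the median added: it held in eight of ten or more of these steps. On this step itself 3.0 kcal/mol with the median added gives 3.3 kcal/mol, 0.3 kcal/mol from the 3.6 kcal/mol at B3LYP-D3(BJ)/def2-TZVP: within that allowance; taken as it is, the barrier at B3LYP-D3(BJ)/def2-SVP misses that at B3LYP-D3(BJ)/def2-TZVP by 0.6 kcal/mol; this step is one of the 193 steps counted.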